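Every bond survives this step: the seven-membered ring, the fused benzene ring with its methoxy group, the chlorinated methoxyphenyl ring and the trifluoroacetyl group all come through intact.

`c1c(cc2[CH2:3][N:6]([C:5](=[O:4])[C:2](F)(F)F)[CH2:1]COc2c1OC)-c1cc(Cl)c(OC)cc1`

The moving part is C5-N6: carbonyl carbon C5 carries O4 and the trifluoromethyl carbon C2, and ring nitrogen N6 carries the methylene carbons C1 and C3. The motion is a turn around the bond from carbon to nitrogen of a tertiary amide. C1 leads through the next methylene to the ether oxygen, and C3 is attached to the benzene ring. In the form it leaves C1 stands on the side of O4, and in the form it reaches C3 does. The origin of both geometries and energies is OrbMol v2, a neural network potential.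

The forecaster, working only from the drawing, started with the three fluorines: they pulled electron density from C5 and strengthened donation from the nitrogen lone pair, which pointed to a shorter axis and a taller barrier than in a simple acetamide. Two things were taken to offset this in part: the trifluoromethyl group pressed on the neighbouring methylene in the starting form, and the carbonyl oxygen seemed a poorer acceptor of charge in some respects. With nothing around the molecule to stabilise the polar form, the barrier was judged to stay moderate. The seven-membered ring seemed flexible enough to let the nitrogen pyramidalise at the saddle without much strain, and twisting relieved the contact between C2 and the methylene. The aryl groups were dismissed as too remote to matter. At the saddle the forecaster pictured the lone pair roughly perpendicular to the carbonyl plane (mistakenly, since a lone pair twisted out of conjugation lies roughly in that plane) and the axis stretched by the lost conjugation, though a little less than in an ordinary amide, the acyl carbon being so electron-poor. From these arguments the forecaster committed to one barrier and one axis length.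

Now the calculation. Gas-phase electronic energy is meant, measured from the starting minimum, unless said otherwise. The path crosses a saddle point 17.8 kcal/mol above the start in electronic energy and carries a free energy barrier of 17.5 kcal/mol at 298 K (low modes after Grimme). The path began from one starting conformer. For the barrier in electronic energy the guess stood at 18.0 kcal/mol, 0.2 kcal/mol too high. The end minus the start comes to -0.9 kcal/mol in electronic energy, and the two count as level. In free energy at 298 K, the end minus the start is -0.6 kcal/mol.

On to the geometry. In the form it leaves the torsion angle O4-C5-N6-C1 is about 0°, at the saddle point 62°, in the form it reaches about 180°. The torsion O4-C5-N6-C3 reads -65° at the saddle, against about 175° in the form it leaves and about 0° in the form it reaches. At the saddle point C1 and C3 straddle the carbonyl plane and lean toward O4. C5-N6 measures 1.42 Å in the transition structure, against 1.35 Å in the form it leaves and 1.35 Å in the form it reaches. The forecast of 1.43 Å for the axis at the saddle point was 0.01 Å too long. The angle sum at N6 reads about 335° at the saddle, against 360° in the form it leaves and 360° in the form it reaches. Just one of the two paths over the top was calculated. C5-O4 is 1.21 Å in the form it leaves, 1.19 Å in the transition structure and 1.21 Å in the form it reaches. C5-C2 keeps the value 1.55 Å from start to end. The potential approximates ωB97M-V in def2-TZVPD.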